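`Fc1c(F)c(F)c([C+]([CH:8]=[CH2:6])[CH:5]=[CH2:3])c(F)c1F`

How much does the barrier of this ring closure depend on the level of theory I use?

Let us take it slowly, starting from the structures. One bond has to be made: C6-C3 forms, joining the two methylene ends of the vinyl groups. Nothing is broken outright. Instead, C6-C8 drops to a single bond, and C5-C3 drops to a single bond. The reactant, `[CH2:6]=[CH:8][C+]([CH:5]=[CH2:3])c1c(F)c(F)c(F)c(F)c1F`, is an open cation with the positive charge drawn on the central carbon, which carries the pentafluorophenyl group and both vinyl groups. In the product, `Fc1c(F)c(F)c(C2=[CH:5][CH2:3][CH2:6][CH+:8]2)c(F)c1F`, that carbon has a double bond to C5, and the positive charge is drawn on C8. Count round the new ring: the carbon bearing the aryl group, C5, C3, C6 and C8, which makes five carbons.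

The saddle point and the minima on both sides were optimised at B3LYP-D3(BJ)/def2-SVP, and every other level here is a single point on those geometries. That leaves three questions for you. How high is the barrier at each level? What is the reaction energy at each level? By how much does each level shift the barrier away from the value at the geometry's own level?

What follows is electronic energy at B3LYP-D3(BJ)/def2-SVP in the gas phase wherever nothing else is named, with each barrier counted from the reactant at its lowest located minimum. For the ring closure, with the saddle point and the minima on both sides kept as optimised at B3LYP-D3(BJ)/def2-SVP, the barrier in electronic energy above the reactant at its lowest located minimum in the gas phase comes to 9.4 kcal/mol at B3LYP-D3(BJ)/def2-SVP, 9.5 kcal/mol at B3LYP-D3(BJ)/6-31G(d), 8.0 kcal/mol at M06-2X/6-31G(d), 7.8 kcal/mol at M06-2X/def2-TZVP, 6.9 kcal/mol at PBE0-D3(BJ)/def2-SVP and 8.2 kcal/mol at ωB97X-D/def2-SVP.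

Now turn to the energy of the whole step, from the open cation to the ring cation. We begin with a -15.1 kcal/mol reaction energy in electronic energy between the separate, relaxed molecules of the two sides at B3LYP-D3(BJ)/def2-SVP in the gas phase, and beside it stands a -14.0 kcal/mol reaction energy in electronic energy between the separate, relaxed molecules of the two sides at B3LYP-D3(BJ)/6-31G(d)//B3LYP-D3(BJ)/def2-SVP in the gas phase. The next pair of single points brings a -18.3 kcal/mol reaction energy in electronic energy between the separate, relaxed molecules of the two sides at M06-2X/6-31G(d)//B3LYP-D3(BJ)/def2-SVP in the gas phase and a -17.5 kcal/mol reaction energy in electronic energy between the separate, relaxed molecules of the two sides at M06-2X/def2-TZVP//B3LYP-D3(BJ)/def2-SVP in the gas phase. The remaining two levels give a -22.0 kcal/mol reaction energy in electronic energy between the separate, relaxed molecules of the two sides at PBE0-D3(BJ)/def2-SVP//B3LYP-D3(BJ)/def2-SVP in the gas phase and a -21.9 kcal/mol reaction energy in electronic energy between the separate, relaxed molecules of the two sides at ωB97X-D/def2-SVP//B3LYP-D3(BJ)/def2-SVP in the gas phase.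

Back to the barrier, then, and to your third question, with every level taken on those same geometries. Taking the levels in the same order, going from B3LYP-D3(BJ)/def2-SVP to B3LYP-D3(BJ)/6-31G(d)//B3LYP-D3(BJ)/def2-SVP, in electronic energy in the gas phase, moves the barrier, counted from the reactant at its lowest located minimum, by 0.1 kcal/mol, which counts as about the same. Next, going from B3LYP-D3(BJ)/def2-SVP to M06-2X/6-31G(d)//B3LYP-D3(BJ)/def2-SVP, in electronic energy in the gas phase, lowers the barrier, counted from the reactant at its lowest located minimum, by 1.4 kcal/mol. With the basis set of that pair changed, going from B3LYP-D3(BJ)/def2-SVP to M06-2X/def2-TZVP//B3LYP-D3(BJ)/def2-SVP, in electronic energy in the gas phase, lowers the barrier, counted from the reactant at its lowest located minimum, by 1.6 kcal/mol. Then comes the fourth case, where going from B3LYP-D3(BJ)/def2-SVP to PBE0-D3(BJ)/def2-SVP//B3LYP-D3(BJ)/def2-SVP, in electronic energy in the gas phase, lowers the barrier, counted from the reactant at its lowest located minimum, by 2.5 kcal/mol. And finally, going from B3LYP-D3(BJ)/def2-SVP to ωB97X-D/def2-SVP//B3LYP-D3(BJ)/def2-SVP, in electronic energy in the gas phase, lowers the barrier, counted from the reactant at its lowest located minimum, by 1.2 kcal/mol.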